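In `CC[C:2]#[N+:5][CH2-:7].C[C:1]#[C:8]C(F)F>>CC[C:2]1=[N:5][CH2:7][C:8](C(F)F)=[C:1]1C`, the bonds that have to be made are C2-C1 and C7-C8, and the set of bonds to break is empty.

As drawn, from left to right, this step is a 1,3-dipolar cycloaddition of a nitrile ylide to an alkyne.

What does the ylide bring? In `CC[C:2]#[N+:5][CH2-:7]`, C2 bears an ethyl group and a triple bond to N5, which has a formal positive charge. N5 is also bonded to C7, a methylene end with a formal negative charge. C2 and C7 are the two ends that take up new bonds.

What does the alkyne bring? In `C[C:1]#[C:8]C(F)F`, a triple bond joins C1 and C8. C1 bears a methyl group and C8 a difluoromethyl group. C2 meets the methyl-bearing C1, and C7 meets the difluoromethyl-bearing C8.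

What is new in the product? `CC[C:2]1=[N:5][CH2:7][C:8](C(F)F)=[C:1]1C` is a five-membered ring of four carbons and one nitrogen. C1-C8 drops to a double bond inside that ring. N5 bears no formal charge and has a double bond to C2, which keeps its ethyl group. C7 is now a ring methylene between N5 and C8.

Electronic energies in the gas phase, barriers from the complex of the two partners; both levels on geometries from B3LYP-D3(BJ)/def2-SVP. This step's barrier is 10.0 kcal/mol at M06-2X/def2-TZVP and 10.3 kcal/mol at ωB97M-V/def2-TZVP: it moves by +0.3 kcal/mol. Computed alike, 61 steps of its class show a median move of -0.1 kcal/mol; between -0.5 kcal/mol and +0.3 kcal/mol fall eight of ten moves: this step lies at the upper edge of that span. At -0.1 kcal/mol the class's median move adds little, so the allowance matters most; the barrier at ωB97M-V/def2-TZVP of a next step computed alike is estimated by its barrier at M06-2X/def2-TZVP with the class's median added, give or take 0.4 kcal/mol: for eight of ten or more of the counted steps the allowance was enough. With nothing added this step's barriers at M06-2X/def2-TZVP and at ωB97M-V/def2-TZVP lie 0.3 kcal/mol apart; adding the median gives 9.9 kcal/mol and leaves 0.4 kcal/mol: within the allowance; on this step the median added makes the miss larger, not smaller. This step is itself among the 61 steps counted.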